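Set `Cl[C:2]#[N+:9][O-:7].C[CH:8]=[O:4]>>C[C@H:8]1[O:7][N:9]=[C:2](Cl)[O:4]1` beside `[CH:2]#[N+:9][O-:7].C[CH:8]=[O:4]>>C[C@@H:8]1[O:7][N:9]=[CH:2][O:4]1`. In both, a chain of three atoms, C2, N9 and O7, carries a positive charge on N9 and a negative charge on O7, and it meets the carbonyl partner `CC=O`. The chloro member has a chlorine on C2, and the hydrogen member has a hydrogen there. The other four members run the same reaction with another group on C2: `[O-][N+]#CC(F)(F)F`, `C=CC#[N+][O-]`, `[O-][N+]#CBr` and `CC#[N+][O-]`.

Which bonds change in all six? Two bonds form: C2-O4 and O7-C8. The carbonyl oxygen O4 joins C2, and the carbonyl carbon C8 joins O7. The reacting atoms C2, N9, O7, C8 and O4 form a ring of five atoms at the transition state. O4-C8 drops to a single bond. C2-N9 is drawn triple in the reactant and double in the product, and the drawn product carries no charges on N9 and O7.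

Where do the members differ? The one varied position is the group on C2, and C2 is itself a reacting atom, one end of a new bond. The partner stays the same throughout. The atom bound to C2 sorts the members into three groups: carbon in the trifluoromethyl, vinyl and methyl members, a halogen in the chloro and bromo members, and hydrogen alone in the hydrogen member.

How high is the climb to the transition state in each member? Here the level is ωB97M-V/def2-TZVP//B3LYP-D3(BJ)/def2-SVP in the gas phase, energies are told in electronic energy and a barrier is measured from the separated molecules, save where something else is named. The calculation places the six in rising order of the barrier in electronic energy above the separated molecules at ωB97M-V/def2-TZVP//B3LYP-D3(BJ)/def2-SVP in the gas phase: the chloro member, 9.2 kcal/mol; the vinyl member, 10.4 kcal/mol, and the methyl member, 10.6 kcal/mol, and the bromo member, 11.0 kcal/mol, about the same; the trifluoromethyl member, 13.7 kcal/mol; the hydrogen member, 14.9 kcal/mol. The series spans a range of 5.7 kcal/mol between the lowest and the highest value of the barrier in electronic energy above the separated molecules at ωB97M-V/def2-TZVP//B3LYP-D3(BJ)/def2-SVP in the gas phase in the series.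

Does the reaction energy go along with the barrier here? The computed values stand in rising order of the reaction energy in electronic energy between the separate, relaxed molecules of the two sides at ωB97M-V/def2-TZVP//B3LYP-D3(BJ)/def2-SVP in the gas phase: the chloro member, -48.9 kcal/mol; the bromo member, -45.6 kcal/mol; the trifluoromethyl member, -43.6 kcal/mol; the vinyl member, -42.1 kcal/mol, and the methyl member, -42.0 kcal/mol, about the same; the hydrogen member, -39.8 kcal/mol.

Among the six members, in ten of the twelve pairs that differ in both, the lower barrier in electronic energy above the separated molecules at ωB97M-V/def2-TZVP//B3LYP-D3(BJ)/def2-SVP in the gas phase goes with the lower reaction energy between the separate, relaxed molecules of the two sides, in the other two with the higher.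

The bond orders are of Wiberg's kind, in the IAO basis, at B3LYP-D3(BJ)/def2-SVP. How far have the two new bonds come at the transition state? The transition state is early in all six members. For the pair we began with, on average the two forming bonds stand at 27% of their change in bond order at the transition state of the chloro member, and on average the two forming bonds stand at 30% of their change in bond order at the transition state of the hydrogen member. Beside them, on average the two forming bonds stand at 29% of their change in bond order at the transition state of the trifluoromethyl member, and on average the two forming bonds stand at 31% of their change in bond order at the transition state of the vinyl member. For the remaining pair, on average the two forming bonds stand at 29% of their change in bond order at the transition state of the bromo member, and on average the two forming bonds stand at 31% of their change in bond order at the transition state of the methyl member.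

Does one new bond run ahead of the other in the pair we began with? At the transition state of the chloro member, O7-C8 and C2-O4 are about equally far along, and C2-O4 and O7-C8 are about equally far along at the transition state of the hydrogen member. How evenly do the bonds change across the series? The calculation assigns a synchronicity of 0.96 at the transition state of the chloro member, a synchronicity of 0.98 at the transition state of the hydrogen member and a synchronicity of 0.94 at the transition state of the trifluoromethyl member. The remaining three have a synchronicity of 0.95 at the transition state of the vinyl member, a synchronicity of 0.96 at the transition state of the bromo member and a synchronicity of 0.91 at the transition state of the methyl member.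

And the C2-O4 distance at the transition state? The optimised structures have C2-O4 measuring 2.00 Å at the transition state of the chloro member and C2-O4 measuring 1.94 Å at the transition state of the hydrogen member. Two further structures have C2-O4 measuring 1.92 Å at the transition state of the trifluoromethyl member and C2-O4 measuring 1.97 Å at the transition state of the vinyl member. The last two have C2-O4 measuring 1.98 Å at the transition state of the bromo member and C2-O4 measuring 1.98 Å at the transition state of the methyl member.

Among the six members, in every pair that differs in both, the lower barrier in electronic energy above the separated molecules at ωB97M-V/def2-TZVP//B3LYP-D3(BJ)/def2-SVP in the gas phase goes with the longer C2-O4 distance at the transition state; in five further pairs the barrier differs though that distance does not.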